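Start with the groups around the reacting atoms. In `[NH:1]=[CH2:5]` the methylene carbon C5 is doubly bonded to N1, which carries one hydrogen. In `C#[C:8][C:9](=O)[NH2:4]` the alkyne carbon C8 is attached to the carbonyl carbon C9, and C9 also holds an oxygen and the amide nitrogen N4, one of whose hydrogens is H4.

Which bonds must change to reach `C#[C:8][CH2:5][NH2:1]` and `[NH:4]=[C:9]=O`? C5-C8 forms and N1-H4 forms. C8-C9 breaks and H4-N4 breaks. C5-N1 drops to a single bond, and N4-C9 rises to a double bond. The ethynyl group thus passes from the carbonyl carbon to the methylene carbon, while a hydrogen passes from one nitrogen to the other.

How are these atoms arranged at the saddle point? The reacting atoms N1, C5, C8, C9, N4 and H4 form a ring of six atoms there.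

How high is this saddle point, and where do the products lie? One convention comes before any energy: what follows is electronic energy at B3LYP-D3(BJ)/def2-SVP in the gas phase wherever nothing else is named, with each barrier counted from the separated molecules. At the geometry's own level the calculation finds a barrier of 34.2 kcal/mol in electronic energy above the separated molecules at B3LYP-D3(BJ)/def2-SVP in the gas phase. For the two sides of the step it yields a -9.7 kcal/mol reaction energy in electronic energy between the separate, relaxed molecules of the two sides at B3LYP-D3(BJ)/def2-SVP in the gas phase.

What remains when the dispersion term is left out? The single points then give a barrier of 38.9 kcal/mol in electronic energy above the separated molecules at B3LYP/def2-SVP//B3LYP-D3(BJ)/def2-SVP in the gas phase. Stated as a shift, at B3LYP-D3(BJ)/def2-SVP, in electronic energy, the D3(BJ) dispersion term lowers the barrier, counted from the separated molecules, by 4.7 kcal/mol. The companion value for the products is a -9.8 kcal/mol reaction energy in electronic energy between the separate, relaxed molecules of the two sides at B3LYP/def2-SVP//B3LYP-D3(BJ)/def2-SVP in the gas phase.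

What does the next level in the series say of the same step? Computed there is a barrier of 41.7 kcal/mol in electronic energy above the separated molecules at M06-2X/def2-TZVP//B3LYP-D3(BJ)/def2-SVP in the gas phase. Against the geometry's own level, in electronic energy in the gas phase, the change from B3LYP-D3(BJ)/def2-SVP to M06-2X/def2-TZVP//B3LYP-D3(BJ)/def2-SVP raises the barrier, counted from the separated molecules, by 7.5 kcal/mol. The products come out with a -12.3 kcal/mol reaction energy in electronic energy between the separate, relaxed molecules of the two sides at M06-2X/def2-TZVP//B3LYP-D3(BJ)/def2-SVP in the gas phase.

And the remaining level? Its single points lead to a barrier of 43.0 kcal/mol in electronic energy above the separated molecules at ωB97M-V/def2-TZVP//B3LYP-D3(BJ)/def2-SVP in the gas phase, beside a -10.7 kcal/mol reaction energy in electronic energy between the separate, relaxed molecules of the two sides at ωB97M-V/def2-TZVP//B3LYP-D3(BJ)/def2-SVP in the gas phase. As for the shift, in electronic energy in the gas phase, the change from B3LYP-D3(BJ)/def2-SVP to ωB97M-V/def2-TZVP//B3LYP-D3(BJ)/def2-SVP raises the barrier, counted from the separated molecules, by 8.8 kcal/mol.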